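Start with the groups on and next to the reacting atoms, and read them off the drawing: `Cl[C:10]([CH:5]=[C:6]=[O:8])=[O:9].CC(C)(C)C[CH:3]=[O:7]>>CC(C)(C)C[C@H:3]1[O:9][C:10](Cl)=[CH:5][C:6](=[O:8])[O:7]1`. As drawn, from left to right, this step is a [4+2] cycloaddition of an alpha-oxoketene with a carbonyl compound to a 1,3-dioxin-4-one.

What do you have on the left? In the first molecule, `[O:8]=[C:6]=[CH:5][C:10](=[O:9])Cl`, the ketene unit is C5, C6 and O8. On C5 you find an acid chloride group, whose carbonyl is C10 and O9. The second molecule, `CC(C)(C)C[CH:3]=[O:7]`, is an aldehyde with its carbonyl at C3 and O7. A methylene group on C3 links that carbonyl to a tert-butyl group.

And on the right? You have one molecule, `CC(C)(C)C[C@@H:3]1[O:7][C:6](=[O:8])[CH:5]=[C:10](Cl)[O:9]1`, with a ring of six atoms: C3, O9, C10, C5, C6 and O7. Which bonds are new? Two bonds form: O9 to C3 and C6 to O7, that is O9-C3 and C6-O7. Which are gone? As drawn, no bond between two atoms breaks outright, but you do lose three double bonds. C3-O7 drops to a single bond, O9-C10 drops to a single bond, and C5-C6 drops to a single bond. C10-C5 rises to a double bond, and you find the chlorine at its C10 end. What about C3? In the product it is a stereocentre, drawn in one configuration.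

Everything here is at B3LYP-D3(BJ)/def2-SVP in the gas phase, the geometries and harmonic frequencies too; throughout this class two molecules become one; a reaction energy here is the product side's energy less the reactant side's, taken between the separate, relaxed molecules of the two sides. For this step the calculation gives a reaction energy of -23.0 kcal/mol in electronic energy and of -17.8 kcal/mol with zero-point energy: its correction is +5.2 kcal/mol. The correction is a change in zero-point energy, the energy that every vibration keeps even at absolute zero: two molecules end as one, so free motion has turned into further vibrations, and the product side holds more zero-point energy. Over all 22,029 computed steps in which two molecules become one, whatever their class, none larger than 28 non-hydrogen atoms, the correction has a median of +4.5 kcal/mol, and four in five lie between +3.4 kcal/mol and +5.6 kcal/mol; for a step whose class is not counted, that gives: electronic reaction energy plus 4.5 kcal/mol, margin 1.1 kcal/mol. That margin comes from the classes counted, most of them cycloadditions, and holds less often outside them. In this one class 473 steps are counted: median correction +5.1 kcal/mol, four fifths of them between +4.4 kcal/mol and +6.4 kcal/mol; the step told here stands inside that range. With the class known, add 5.1 kcal/mol to a further step's electronic reaction energy to get the one with zero-point energy, with a margin of 1.3 kcal/mol, as far as that range reaches from the median; both margins are on the correction between the two kinds of energy, neither on the level's own error. Here the rule by the count of molecules yields -18.5 kcal/mol and the calculation -17.8 kcal/mol: a gap of 0.7 kcal/mol, inside that rule's margin of 1.1 kcal/mol. Worked with the class's median, -23.0 kcal/mol plus 5.1 kcal/mol comes to -17.9 kcal/mol, 0.1 kcal/mol from the computed -17.8 kcal/mol, inside the class's margin of 1.3 kcal/mol; here the class's rule comes nearer.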